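In `CS[C:3]([O:2][CH2:9][C:6](C(C)C)=[CH2:5])=[S:1]>>CS[C:3](=[O:2])[S:1][CH2:5][C:6](C(C)C)=[CH2:9]` the bond to be made is S1-C5 and the bond to be broken is O2-C9. The step drawn here, read from left to right, is a [3,3] rearrangement of an O-allylic thiono compound to the S-allylic thiolo compound, drawn as one step. The reactant `[CH2:5]=[C:6]([CH2:9][O:2][C:3](=[S:1])SC)C(C)C` is built around C3, which carries S1 through a double bond, O2 through a single bond, and the sulfur atom of a methylthio group. O2 is joined to the methylene carbon C9, and C9 to C6, which stands in a double bond to the terminal methylene carbon C5. C6 also bears an isopropyl group, and C5 and C9 each carry two hydrogen atoms and no substituent. S1-C3 drops to a single bond and C3-O2 rises to a double bond. C6-C5 drops to a single bond and C9-C6 rises to a double bond. The product `[CH2:9]=[C:6]([CH2:5][S:1][C:3](=[O:2])SC)C(C)C` is an isomer of the reactant: C3 carries O2 through a double bond and two sulfur atoms through single bonds, S1 and the sulfur atom of the methylthio group. O2 bridges C3 and C9 in the reactant and is a terminal atom in the product. The methylene carbon C5 links S1 to C6, and C9 is the terminal methylene carbon of the alkene. Both levels are run on one set of geometries, from B3LYP-D3(BJ)/def2-SVP; by reaction energy is meant the difference between the reactant and the product, each at its lowest located minimum; all energies are electronic energies in the gas phase. At B3LYP-D3(BJ)/def2-SVP this step's reaction energy is -17.6 kcal/mol; at ωB97M-V/def2-TZVP it is -19.3 kcal/mol; the shift is -1.7 kcal/mol. Over 344 counted steps of this class, the same change of level shifts the reaction energy by -1.3 kcal/mol in the median, by -1.9 kcal/mol to -0.8 kcal/mol in eight of ten; this step, one of those counted, lies inside that span. On a further step of the class, its reaction energy at B3LYP-D3(BJ)/def2-SVP less 1.3 kcal/mol stands for the one at ωB97M-V/def2-TZVP, with a margin of 0.6 kcal/mol, as far as that span reaches from the median; it is the shift's spread that the margin measures: how near either level comes to the true value is another matter. On this step: -17.6 kcal/mol less 1.3 kcal/mol gives -18.9 kcal/mol, against -19.3 kcal/mol at ωB97M-V/def2-TZVP, a gap of 0.4 kcal/mol, inside the margin.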